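`N#CC[N:8]=[N+:5]=[N-:4].CCO[CH:6]=[C:9](C)C`

Five atoms make up the ring in which the bonds change: N8, N5 and N4 of the azide `N#CC[N:8]=[N+:5]=[N-:4]`, and C6 and C9 of the alkene `CCO[CH:6]=[C:9](C)C`. Read the two drawings before anything else. N8 carries the cyanomethyl group, N4 is the bare terminal nitrogen, and N5 stands between them. C6 carries the ethoxy group and one hydrogen, while C9 carries two methyl groups. What has to be known at the outset is which end of the one molecule meets which end of the other, and the drawings leave two answers open.

One answer is the methyl-bearing carbon at substituted nitrogen path: `N#CC[N:8]=[N+:5]=[N-:4].CCO[CH:6]=[C:9](C)C>>CCO[C@H:6]1[N:4]=[N:5][N:8](CC#N)[C:9]1(C)C`. Its new bonds are N8-C9 and N4-C6. The other answer is the methyl-bearing carbon at terminal nitrogen path: `N#CC[N:8]=[N+:5]=[N-:4].CCO[CH:6]=[C:9](C)C>>CCO[C@@H:6]1[N:8](CC#N)[N:5]=[N:4][C:9]1(C)C`. Its new bonds are N8-C6 and N4-C9. Each product is a five-membered ring holding three nitrogens in a row. In both drawings C6-C9 drops to a single bond. N8-N5 drops to a single bond as well. The drawings end there, and they cannot tell a sceptic anything about the way between the two sides.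

Three questions stay open. Do the two new bonds of a path come on evenly, or does one run ahead of its partner? How high does each saddle point stand? And does the charge on the ring atoms differ between the two saddle points?

Before progress and charges come in, charges are IAO charges and bond orders are Wiberg bond orders in the IAO basis, at B3LYP-D3(BJ)/def2-SVP.

Start with the methyl-bearing carbon at substituted nitrogen path, and ask how long its two new bonds are at the saddle point. N8-C9 at the transition state of the methyl-bearing carbon at substituted nitrogen path, 2.21 Å, is longer than N4-C6, 2.16 Å. The same question now goes to the rival structure. Its optimised geometry has 2.36 Å for N8-C6 and 1.99 Å for N4-C9 at the transition state of the methyl-bearing carbon at terminal nitrogen path. Those two distances invite a direct question about progress, and the calculation speaks to it: N4-C9 is further along than N8-C6 at the transition state of the methyl-bearing carbon at terminal nitrogen path. A distance alone leaves open where a saddle point stands along the whole way from the separate molecules to the ring. On that point, the transition state is early in both paths.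

For the heights that come next, unless the sentence names something else, read every energy as electronic energy at ωB97M-V/def2-TZVP on geometries from B3LYP-D3(BJ)/def2-SVP in the gas phase and every barrier as measured from the separated molecules.

What separates the two saddle points in energy? In the calculation, from the methyl-bearing carbon at terminal nitrogen path to the methyl-bearing carbon at substituted nitrogen path the barrier in electronic energy above the separated molecules at ωB97M-V/def2-TZVP//B3LYP-D3(BJ)/def2-SVP in the gas phase goes up by 4.7 kcal/mol, from 15.9 kcal/mol to 20.6 kcal/mol. With both heights in hand, the verdict can stand: the methyl-bearing carbon at terminal nitrogen path is favoured over the methyl-bearing carbon at substituted nitrogen path, of the paths computed. And the energies from the calculation that supplied the geometries? The barrier in electronic energy above the separated molecules at B3LYP-D3(BJ)/def2-SVP in the gas phase on the methyl-bearing carbon at terminal nitrogen path, 9.1 kcal/mol, is lower than that on the methyl-bearing carbon at substituted nitrogen path, 13.2 kcal/mol.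

The products need a number of their own, apart from any saddle point. The reaction energy in electronic energy between the separate, relaxed molecules of the two sides at ωB97M-V/def2-TZVP//B3LYP-D3(BJ)/def2-SVP in the gas phase on the methyl-bearing carbon at substituted nitrogen path, -35.1 kcal/mol, is higher than that on the methyl-bearing carbon at terminal nitrogen path, -37.9 kcal/mol.

That leaves the transition states themselves, and the question of where charge sits on the atoms of the ring. Begin with N8, the nitrogen that bears the cyanomethyl group. The charge on N8 at the transition state of the methyl-bearing carbon at substituted nitrogen path, -0.24 e, is more positive than that at the transition state of the methyl-bearing carbon at terminal nitrogen path, -0.31 e. N4, at the other end of the azide, needs the same check. The charge on N4 at the transition state of the methyl-bearing carbon at terminal nitrogen path, -0.19 e, and that at the transition state of the methyl-bearing carbon at substituted nitrogen path, -0.20 e, are about the same. The carbons complete the ring, and each path has its own pair. One saddle point shows a charge of 0.06 e on C9 at the transition state of the methyl-bearing carbon at substituted nitrogen path and a charge of 0.05 e on C6. The other shows a charge of 0.12 e on C6 at the transition state of the methyl-bearing carbon at terminal nitrogen path and a charge of 0.02 e on C9.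

Does the charge on N8 at the transition state go along with the barrier here?

In this pair the lower barrier in electronic energy above the separated molecules at ωB97M-V/def2-TZVP//B3LYP-D3(BJ)/def2-SVP in the gas phase goes with the more negative charge on N8 at the transition state.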